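`C[CH:2]([CH:3]=O)[NH:1][C:5](C)(C)[CH3:7]`

A: The forecaster pictured a fragmentation joined to a rearrangement. It reasoned that the formyl group would shift from C2 to the neighbouring N1. The tert-butyl group was expected to leave N1 as the alkene and to hand H7 to C2.

B: For the drawing: the reactant is `C[CH:2]([CH:3]=O)[NH:1][C:5](C)(C)[CH3:7]`, with the formyl carbon C3 on C2 and the tert-butyl carbon C5 on N1. H7 sits on C7, one of the methyl carbons on C5. What did the forecaster make of the cost?

A: The forecaster reasoned that three sigma bonds would have to break and two to form without a catalyst. It expected no stabilisation of charge to be available. The forecaster thought C5-N1 would break comparatively easily, since it expected the tertiary C5 to carry cationic character. The forecaster thought the formyl group would migrate comparatively well through its empty acceptor orbital. It reasoned that the nitrogen lone pair could attack C3. The forecaster reasoned that an amine elimination of the retro-ene kind would set the base cost, and that a forced acyl shift would add to it.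

B: And the geometry it had in mind?

A: The forecaster pictured C3 bridging N1 and C2. It expected N1-C3 to form to a fairly short distance, because the nitrogen lone pair should engage early. The forecaster expected H7 to be caught between C7 and C2. It reasoned that C2 would take on carbanion-like character with C2-C3 breaking, and that C2 would pull the proton from the cation-like tert-butyl fragment. The forecaster judged the reaction to be nearly thermoneutral and both forming bonds to be partly made, so it expected a central transition state. That is where the reasoning from the structures stops. The energies are electronic energies at B3LYP-D3/TZVP in the gas phase, each side as the set optimised it, each molecule on its own: the energies and the saddle point come from the RGD1 data set, which assigned the saddle point to this reaction with a trained classifier and reports no path followed from it at a DFT level. Ours are the bond orders (Wiberg, IAO basis) and the IAO charges, at B3LYP-D3(BJ)/def2-SVP on the set's geometries. At the saddle point the reacting atoms form a ring of six atoms. The optimised structure has N1-C3 measuring 1.44 Å at the transition state. On that distance: the forecast of 1.60 Å for N1-C3 came out 0.16 Å too long.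

B: And the hydrogen?

A: The calculation finds C2-H7 measuring 1.96 Å. The forecast of 1.50 Å for C2-H7 came out 0.46 Å too short.

B: What of the three bonds that break?

A: They appear as C7-H7 measuring 1.14 Å, C5-N1 measuring 1.92 Å and C2-C3 measuring 2.31 Å.

B: How far has each bond come in bond order?

A: For the two bonds that form: N1-C3 has made 75% of its change in bond order, and C2-H7 has made 15% of its change in bond order. Among the three that break, C2-C3 has made 85% of its change in bond order, C5-N1 has made 49% of its change in bond order, and C7-H7 has made 16% of its change in bond order. The bond that turns into the alkene's double bond shows up as C5-C7 with a bond order of 1.11.

B: How do the formyl shift and the hydrogen transfer compare in that one picture?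

A: N1-C3 is further along than C2-H7 at the transition state, and at the transition state, C7-H7 is less advanced than C2-C3. For the bond from nitrogen to the tert-butyl carbon: C5-N1 is further along than C7-H7 at the transition state, and at the transition state, C2-C3 is further along than C5-N1.

B: And the average over the bonds?

A: On average the several forming and breaking bonds stand at 48% of their change in bond order at the transition state. As to where the saddle point stands between the two sides: the blind forecast that the transition state would be central holds: the saddle point is central.

B: Now the energies. How do the two sides compare?

A: The products `C=C(C)C` and `CCNC=O` come with a -0.7 kcal/mol reaction energy. The way back shows a reverse barrier of 64.9 kcal/mol above the separate products. The forward direction has a 64.2 kcal/mol barrier above the reactant.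

B: The blind forecast of 85.0 kcal/mol for the barrier came out 20.8 kcal/mol too high.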